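`C[C:5]([CH:7]=[CH2:9])=[CH2:6].CC(=O)/[CH:1]=[CH:2]/Cl`

On seeing the two structures, the forecaster thought of a cycloaddition in which a four-carbon diene unit and an alkene close a ring. The forecaster reasoned that the acetyl group would make the alkene partner a ready acceptor of electron density, and it reasoned that the chlorine would pull inductively as well. The methyl group on the diene was thought to raise the donating level of that partner. From this pairing the forecaster expected a barrier of the kind that an acceptor-substituted alkene and a methylated diene should show in the absence of any medium. The forecaster argued that the alkene partner is unsymmetrical, so the two new bonds should have come to different extents at the saddle point. The forecaster judged that bond making would run more readily at the carbon beta to the carbonyl group, and it concluded that C9-C2 should be the shorter and C6-C1 the longer of the two contacts. The forecaster pictured both contacts as still stretched compared with ordinary single bonds, and the transition state was guessed to be early.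

The drawn structures fix the bookkeeping. Partner A is `[CH2:9]=[CH:7][C:5](=[CH2:6])C`, which bears C5, C6, C7 and C9, and partner B is `CC(=O)/[CH:1]=[CH:2]/Cl`, which bears C1 and C2. The whole change reads `C[C:5]([CH:7]=[CH2:9])=[CH2:6].CC(=O)/[CH:1]=[CH:2]/Cl>>CC(=O)[C@H:1]1[CH2:6][C:5](C)=[CH:7][CH2:9][C@@H:2]1Cl`. C9-C2 forms and C6-C1 forms, and these two links join the ends of the diene unit to the two alkene carbons. C1 carries the acetyl group and C2 carries the chlorine. C5 carries the methyl group and is bonded to C6 and to C7, while C9 is the methylene end next to C7. In the product `CC(=O)[C@H:1]1[CH2:6][C:5](C)=[CH:7][CH2:9][C@@H:2]1Cl` the ring has six members. C7-C5 rises to a double bond. C9-C7 drops to a single bond, C5-C6 drops to a single bond, and C2-C1 drops to a single bond. At the saddle point the reacting atoms form a ring of six atoms, and the arrangement treated is the endo one with the acetyl carbonyl group s-cis to the reacting double bond beside it.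

The geometry of that ring comes next, beginning at the chlorine-bearing carbon. The optimised saddle point has a C9-C2 distance of 2.08 Å at the transition state, to be set beside a C9-C2 distance of 1.52 Å at the product end of the path. The blind forecast of 2.18 Å for C9-C2 at the transition state came out 0.10 Å too long, which counts as a hit. On the acetyl side of the ring the calculation finds a C6-C1 distance of 2.45 Å, and the finished bond shows a C6-C1 distance of 1.54 Å at the product end of the path. For this second contact, the blind forecast of 2.38 Å for C6-C1 at the transition state came out 0.07 Å too short, which counts as a hit.

Lengths say where the atoms stand; how much bonding has been built is a separate question and needs a definition: bond orders are Wiberg bond orders in the IAO basis and charges are IAO charges, at B3LYP-D3(BJ)/def2-SVP. By that measure C9-C2 has made 45% of its change in bond order at the transition state, and C6-C1 has made 26% of its change in bond order. The ring as a whole is described by a synchronicity of 0.73 at the transition state, and on average the two forming bonds stand at 35% of their change in bond order at the transition state. The bonds that only change their order can be read in the same way: the diene unit shows a C9-C7 bond order of 1.45, a C5-C6 bond order of 1.52 and a C7-C5 bond order of 1.34. The alkene partner shows a C2-C1 bond order of 1.41. As to the position of the saddle point along the way from reactants to product, the blind forecast that the transition state would be early holds: this is an early transition state.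

What remains is the height of the saddle point. The convention for energies is this: unless something else is named, an energy here is an electronic energy at PBE0-D3(BJ)/def2-TZVP on geometries from B3LYP-D3(BJ)/def2-SVP in the gas phase, and a barrier is counted from the separated molecules. The cost can be taken apart at the level of the geometry, where the 20.0 kcal/mol of electronic energy to distort partner A, the 13.3 kcal/mol of electronic energy to distort partner B and the electronic interaction energy of -23.4 kcal/mol between them add up to the barrier of 9.9 kcal/mol in electronic energy above the separated molecules at B3LYP-D3(BJ)/def2-SVP in the gas phase. The frontier orbitals belong to the same question, and the gap from the HOMO of partner B to the LUMO of partner A at B3LYP-D3(BJ)/def2-SVP, 6.3 eV, is larger than the gap from the HOMO of partner A to the LUMO of partner B at B3LYP-D3(BJ)/def2-SVP, 4.5 eV. The whole transformation has a reaction energy of -51.3 kcal/mol in electronic energy between the separate, relaxed molecules of the two sides at PBE0-D3(BJ)/def2-TZVP//B3LYP-D3(BJ)/def2-SVP in the gas phase. With the energy re-evaluated on the same geometries, the calculation gives a barrier in electronic energy above the separated molecules at PBE0-D3(BJ)/def2-TZVP//B3LYP-D3(BJ)/def2-SVP in the gas phase that comes to 11.5 kcal/mol. The blind forecast of 17.5 kcal/mol for the barrier in electronic energy above the separated molecules at PBE0-D3(BJ)/def2-TZVP//B3LYP-D3(BJ)/def2-SVP in the gas phase came out 6.0 kcal/mol too high.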